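I look at the drawing first: `C[N+:5](C)([CH2:2][CH3:9])[CH-:3][c:8]1c(F)c(F)c(F)c(F)c1F>>[CH2:9]=[CH2:2].C[N:5](C)[CH2:3][c:8]1c(F)c(F)c(F)c(F)c1F`. N5 bears the positive charge. It carries two methyl groups, an ethyl group through C2, and C3. C3 bears the negative charge and holds the pentafluorophenyl ring through C8. H9 sits on C9, the far end of the ethyl group. Now I commit to the changes. H9-C3 forms. H9-C9 breaks. C2-N5 breaks. C9-C2 rises to a double bond, and ethylene leaves. N5 ends up neutral, holding two methyl groups and C3.

The step drawn here, read from left to right, is an alpha',beta elimination of a free ammonium ylide over five centres, the ylide carbon taking the beta hydrogen, giving an alkene and a tertiary amine.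

What would someone make of this from the structures alone? The forecaster reasoned that the five fluorines pull density away from C3 and make it a weak base. The forecaster expected that to raise the barrier. It also expected the positive nitrogen to make C2-N5 easy to lose. The forecaster thought a hydrogen moving between two carbons at a narrow angle should cost energy. On the other end, the forecaster reasoned that a gas-phase zwitterion becoming two neutral molecules should release energy. It expected a clearly exothermic step.

Now I want numbers. Energies are given in electronic energy at ωB97M-V/def2-TZVP//B3LYP-D3(BJ)/def2-SVP in the gas phase, unless something else is named, and a barrier is counted from the reactant at its lowest located minimum.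

I begin with the bare saddle point. The calculation gives a barrier of 20.7 kcal/mol in electronic energy above the reactant at its lowest located minimum at ωB97M-V/def2-TZVP//B3LYP-D3(BJ)/def2-SVP in the gas phase. The blind forecast of 28.0 kcal/mol for the barrier in electronic energy above the reactant at its lowest located minimum at ωB97M-V/def2-TZVP//B3LYP-D3(BJ)/def2-SVP in the gas phase came out 7.3 kcal/mol too high.

Now I walk through the kinds of energy, one at a time. My next stop is a barrier of 17.0 kcal/mol in electronic energy with zero-point energy above the reactant at its lowest located minimum at ωB97M-V/def2-TZVP//B3LYP-D3(BJ)/def2-SVP in the gas phase. Then I reach a barrier of 16.8 kcal/mol in enthalpy above the reactant at its lowest located minimum at ωB97M-V/def2-TZVP//B3LYP-D3(BJ)/def2-SVP in the gas phase. Free energy comes next, and I write down a barrier of 17.4 kcal/mol in free energy (harmonic, 1 atm) above the reactant at its lowest located minimum at ωB97M-V/def2-TZVP//B3LYP-D3(BJ)/def2-SVP in the gas phase. The other treatment of the low modes brings a barrier of 17.2 kcal/mol in free energy (low modes after Grimme, 1 atm) above the reactant at its lowest located minimum at ωB97M-V/def2-TZVP//B3LYP-D3(BJ)/def2-SVP in the gas phase.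

I still have to settle the standard state. A standard state fixes the reference at which each species is counted, and for dissolved molecules that reference is a concentration of a mole per litre. On that reference I note a barrier of 17.4 kcal/mol in free energy (harmonic, 1 M) above the reactant at its lowest located minimum at ωB97M-V/def2-TZVP//B3LYP-D3(BJ)/def2-SVP in the gas phase. Beside it I note a barrier of 17.2 kcal/mol in free energy (low modes after Grimme, 1 M) above the reactant at its lowest located minimum at ωB97M-V/def2-TZVP//B3LYP-D3(BJ)/def2-SVP in the gas phase.

Next I keep the geometries and change the method. Keeping the structures of the saddle point and of the minima on both sides as B3LYP-D3(BJ)/def2-SVP gave them, the barrier in electronic energy above the reactant at its lowest located minimum in the gas phase is 12.6 kcal/mol at B3LYP-D3(BJ)/def2-SVP, 19.9 kcal/mol at ωB97X-D/6-311+G(d,p), 18.6 kcal/mol at ωB97X-D/def2-SVP and 20.7 kcal/mol at ωB97M-V/def2-TZVP. I take the shifts singly. For the small basis, set against B3LYP-D3(BJ)/def2-SVP, ωB97X-D/def2-SVP//B3LYP-D3(BJ)/def2-SVP raises the barrier, counted from the reactant at its lowest located minimum, by 6.0 kcal/mol, both in electronic energy in the gas phase. For the large one, set against B3LYP-D3(BJ)/def2-SVP, ωB97X-D/6-311+G(d,p)//B3LYP-D3(BJ)/def2-SVP raises the barrier, counted from the reactant at its lowest located minimum, by 7.3 kcal/mol, both in electronic energy in the gas phase.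

Where does the step lead? The path ends with a -27.2 kcal/mol reaction energy in electronic energy between the minima at the two ends of the path at ωB97M-V/def2-TZVP//B3LYP-D3(BJ)/def2-SVP in the gas phase. The geometry's own method gives a -25.0 kcal/mol reaction energy in electronic energy between the minima at the two ends of the path at B3LYP-D3(BJ)/def2-SVP in the gas phase. The two sides apart give a -24.8 kcal/mol reaction energy in electronic energy between the separate, relaxed molecules of the two sides at ωB97M-V/def2-TZVP//B3LYP-D3(BJ)/def2-SVP in the gas phase. The blind forecast of -22.0 kcal/mol for the reaction energy in electronic energy between the separate, relaxed molecules of the two sides at ωB97M-V/def2-TZVP//B3LYP-D3(BJ)/def2-SVP in the gas phase came out 2.8 kcal/mol too high.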